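I take the step as drawn: `C[C:9](=O)[O:3]/[C:5](C)=[CH:4]\[C:2](C1CCC1)=[O:6]>>C[C:9](=O)[O:6]/[C:2](C1CCC1)=[CH:4]\[C:5](C)=[O:3]`. O6-C9 has to form and O3-C9 has to break. That is one bond made and one bond lost, both at C9. C2-C4 rises to a double bond and C5-O3 rises to a double bond. O6-C2 drops to a single bond and C4-C5 drops to a single bond.

The step drawn here, read from left to right, is a 1,5-shift of an acyl group between the two oxygens of an enol ester of a 1,3-dicarbonyl compound.

Now I read the atoms around those bonds. C9 keeps its methyl group and its own carbonyl oxygen. C4 stands between C2 and C5 and carries its hydrogen on both sides. C5 bears a methyl group. C2 bears a four-membered carbon ring. The acetyl group starts on O3, at the methyl end, and finishes on O6, at the ring end. O3 becomes a ketone oxygen on C5. O6 becomes an ester oxygen on C2. So the two sides are isomers.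

I fix the structures next. The saddle point and the minima on both sides were optimised at B3LYP-D3(BJ)/def2-SVP. Every other level is a single point on those geometries.

I put my questions. How high is the barrier at the geometry's own level? What does each other level give for this same saddle point? What separates the two sides? How far does each barrier differ from the starting number?

Barriers are counted from the reactant at its lowest located minimum; unless something else is named they are given in electronic energy, in the gas phase, at B3LYP-D3(BJ)/def2-SVP. On its way from O3 to O6, the acetyl group faces a 12.1 kcal/mol barrier in electronic energy above the reactant at its lowest located minimum at B3LYP-D3(BJ)/def2-SVP in the gas phase.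

I keep the structures and change the level, one at a time. A single point on the saddle point and its minima yields an 11.2 kcal/mol barrier in electronic energy above the reactant at its lowest located minimum at B3LYP/6-31G(d)//B3LYP-D3(BJ)/def2-SVP in the gas phase. The next single point gives a 16.1 kcal/mol barrier in electronic energy above the reactant at its lowest located minimum at M06-2X/def2-TZVP//B3LYP-D3(BJ)/def2-SVP in the gas phase. The remaining one comes to a 14.7 kcal/mol barrier in electronic energy above the reactant at its lowest located minimum at ωB97X-D/def2-SVP//B3LYP-D3(BJ)/def2-SVP in the gas phase.

Now the two isomers against each other. For the acetyl group on O6 against the acetyl group on O3, I note a reaction energy in electronic energy between the separate, relaxed molecules of the two sides at B3LYP-D3(BJ)/def2-SVP in the gas phase that comes to -0.1 kcal/mol. Beside it I write a reaction energy in electronic energy between the separate, relaxed molecules of the two sides at B3LYP/6-31G(d)//B3LYP-D3(BJ)/def2-SVP in the gas phase that comes to -0.3 kcal/mol. Then comes a reaction energy in electronic energy between the separate, relaxed molecules of the two sides at M06-2X/def2-TZVP//B3LYP-D3(BJ)/def2-SVP in the gas phase that comes to -0.2 kcal/mol. The remaining value is a reaction energy in electronic energy between the separate, relaxed molecules of the two sides at ωB97X-D/def2-SVP//B3LYP-D3(BJ)/def2-SVP in the gas phase that comes to 0.0 kcal/mol.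

I return to the saddle point and measure each single point against the starting number, in the same order. Going from B3LYP-D3(BJ)/def2-SVP to B3LYP/6-31G(d)//B3LYP-D3(BJ)/def2-SVP, in electronic energy in the gas phase, moves the barrier, counted from the reactant at its lowest located minimum, by 0.8 kcal/mol, which counts as about the same. I take the next level. Going from B3LYP-D3(BJ)/def2-SVP to M06-2X/def2-TZVP//B3LYP-D3(BJ)/def2-SVP, in electronic energy in the gas phase, raises the barrier, counted from the reactant at its lowest located minimum, by 4.0 kcal/mol. One level remains. Going from B3LYP-D3(BJ)/def2-SVP to ωB97X-D/def2-SVP//B3LYP-D3(BJ)/def2-SVP, in electronic energy in the gas phase, raises the barrier, counted from the reactant at its lowest located minimum, by 2.6 kcal/mol.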